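What could the forecaster see, and what could it not? It saw the structures of the step and the bonds that change, and it saw no number from the calculation. The step is drawn as `[CH2:5]=[NH+:9][CH2-:7].COC[CH:8]=[C:4](C)C>>COC[C@@H:8]1[CH2:5][NH:9][CH2:7][C:4]1(C)C`. The step drawn here, read from left to right, is a 1,3-dipolar cycloaddition of an azomethine ylide to an alkene. Partner A is `[CH2:5]=[NH+:9][CH2-:7]`, which bears C5, C7 and N9, and partner B is `COC[CH:8]=[C:4](C)C`, which bears C4 and C8.

What can be read off the drawing alone? C5 and C7 are the two carbon ends of a three-atom unit with N9 in the middle, and each end carries only hydrogen besides N9. On the alkene, C8 bears a methoxymethyl group and C4 bears two methyl groups. C5-C8 and C7-C4 are the two new bonds. They close a five-membered ring through N9, and C8-C4 and C5-N9 each drop to a single bond.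

Nothing in that drawing gives an energy or a distance, so each of these has to be reasoned toward. What would a barrier have to rest on? The forecaster reasoned that an ylide with no substituent on its end carbons and no electron-withdrawing group was a high-lying, electron-rich dipole. It expected that dipole to keep the barrier down, and it thought the two methyl groups on C4 should push the barrier up somewhat. The forecaster concluded with one figure for the barrier above the separated molecules.

How long should the two new bonds be at the transition state? The forecaster reasoned that C8 was the accessible carbon. It thought C7-C4 should stay the longer bond because C4 must become a quaternary carbon beside two methyl groups. It gave a figure for each of the two bonds.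

And where on the path should the transition state lie? The forecaster expected an early transition state, close to the separated molecules, because both partners looked unactivated and the step should release much energy.

Each of these questions now needs its number, and the energy comes first. What follows is electronic energy at PBE0-D3(BJ)/def2-TZVP on geometries from B3LYP-D3(BJ)/def2-SVP in the gas phase, with each barrier counted from the separated molecules, wherever nothing else is named. The transition state computed for this step is the exo one; the endo one lies lower in energy. Across the step there lies a -70.1 kcal/mol reaction energy at PBE0-D3(BJ)/def2-TZVP//B3LYP-D3(BJ)/def2-SVP in the gas phase, in electronic energy, between the separate, relaxed molecules of the two sides. How high is the pass on the way there? The calculation gives a barrier of 3.7 kcal/mol at PBE0-D3(BJ)/def2-TZVP//B3LYP-D3(BJ)/def2-SVP in the gas phase, in electronic energy, above the complex of the two partners. With the saddle point and the minima on both sides kept as optimised at B3LYP-D3(BJ)/def2-SVP, the barrier in electronic energy above the separated molecules in the gas phase comes to 2.1 kcal/mol at M06-2X/def2-TZVP, 2.4 kcal/mol at ωB97X-D/6-311+G(d,p) and 1.4 kcal/mol at PBE0-D3(BJ)/def2-TZVP. The blind forecast of 11.0 kcal/mol for the barrier in electronic energy above the separated molecules at PBE0-D3(BJ)/def2-TZVP//B3LYP-D3(BJ)/def2-SVP in the gas phase turned out 9.6 kcal/mol too high.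

What does the approach cost each partner, and what comes back? The electronic distortion energy of partner A at B3LYP-D3(BJ)/def2-SVP in the gas phase, 5.8 kcal/mol, and that of partner B, 6.2 kcal/mol, are about the same. Against that cost stands an electronic interaction energy of -12.5 kcal/mol between the two distorted partners at the transition state at B3LYP-D3(BJ)/def2-SVP in the gas phase. Which pair of frontier orbitals is the one to look at? The gap from the HOMO of partner A to the LUMO of partner B at B3LYP-D3(BJ)/def2-SVP, 4.6 eV, is smaller than the gap from the HOMO of partner B to the LUMO of partner A at B3LYP-D3(BJ)/def2-SVP, 6.6 eV.

Now the geometry of the saddle point, which carries a single imaginary frequency of 285i cm-1. The path has a single stage. What are the distances there? The optimised structure has C5-C8 at 2.55 Å at the transition state. The forecast of 2.20 Å for C5-C8 turned out 0.35 Å too short. The other forming bond stands with C7-C4 at 2.44 Å. The forecast of 2.45 Å for C7-C4 turned out 0.01 Å too long, which counts as a hit. But the guess that C7-C4 would stay the longer bond did not hold: it is the shorter of the two at the transition state. For scale, the finished ring has C5-C8 at 1.54 Å at the product end of the path and C7-C4 at 1.57 Å. Which of the two bonds carries the motion across the saddle? C5-C8 makes up 39% of the stretching of the two forming bonds in the imaginary mode, and C7-C4 makes up 61% of the stretching of the two forming bonds in the imaginary mode.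

A distance alone leaves one thing open, and that is how far the bonding itself has changed. The charges are IAO charges and the bond orders are of Wiberg's kind, in the IAO basis, at B3LYP-D3(BJ)/def2-SVP. Has charge moved between the partners by this point? Partner A has given up 0.12 e of charge at the transition state, and partner B has taken up 0.12 e of charge at the transition state. Inside the partners, the computed structure shows a bond order of 1.35 for C5-N9 at the transition state, a bond order of 1.61 for C8-C4 and a bond order of 1.34 for N9-C7. Between them stand a bond order of 0.23 for C5-C8 and a bond order of 0.24 for C7-C4. Set against the finished ring, C5-C8 has covered 22% of the way to its product bond order, and C7-C4 has covered 24% of the way to its product bond order. At the transition state, C7-C4 and C5-C8 are about equally far along, with a synchronicity of 0.95 at the transition state. On average the two forming bonds stand at 23% of their change in bond order at the transition state. On the place of the saddle point along the path: the blind forecast that the transition state would be early holds: this is an early transition state.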